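`[CH2:5]=[CH:4][CH:8]=[CH2:7].c1cc(C[CH:9]=[O:2])ccn1`

The aldehyde carbon C9 bears one hydrogen and a methylene group, and that methylene joins it to a pyridine ring at the position opposite the ring nitrogen. O2 is the aldehyde oxygen, doubly bonded to C9 and carrying nothing else. In the diene, C5 and C7 are the unsubstituted methylene ends of a chain of four carbons, and their neighbours C4 and C8 each carry one hydrogen.

The step as drawn is `[CH2:5]=[CH:4][CH:8]=[CH2:7].c1cc(C[CH:9]=[O:2])ccn1>>c1cc(C[C@@H:9]2[CH2:5][CH:4]=[CH:8][CH2:7][O:2]2)ccn1`.

As drawn, from left to right, this step is a hetero-Diels-Alder reaction of a diene with a heterodienophile.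

C5 meets C9 and C7 meets O2, so two bonds form and a six-membered ring closes in the product. C9-O2 drops to a single bond, C5-C4 and C8-C7 drop to single bonds, and C4-C8 rises to a double bond.

Which level found these structures? The saddle point and the minima on both sides were optimised at B3LYP-D3(BJ)/def2-SVP, and every other level here is a single point on those structures. At the saddle point the reacting atoms form a ring of six atoms, and the transition state is endo. How high is the barrier, and how far does its number differ from level to level?

Unless something else is named, barriers are counted from the separated molecules and given in electronic energy, in the gas phase, at B3LYP-D3(BJ)/def2-SVP. Three single points keep the basis set of the reference, and two use a different one. Among the first three, with B3LYP-D3(BJ)/def2-SVP as the reference, B3LYP/def2-SVP//B3LYP-D3(BJ)/def2-SVP gives a barrier, counted from the separated molecules, that is 10.6 kcal/mol higher, in electronic energy in the gas phase. Next on that basis set, with B3LYP-D3(BJ)/def2-SVP as the reference, PBE0-D3(BJ)/def2-SVP//B3LYP-D3(BJ)/def2-SVP gives a barrier, counted from the separated molecules, that is 1.9 kcal/mol lower, in electronic energy in the gas phase. For the third, with B3LYP-D3(BJ)/def2-SVP as the reference, ωB97X-D/def2-SVP//B3LYP-D3(BJ)/def2-SVP gives a barrier, counted from the separated molecules, that is 3.3 kcal/mol higher, in electronic energy in the gas phase. Turning to the other basis set, with B3LYP-D3(BJ)/def2-SVP as the reference, M06-2X/def2-TZVP//B3LYP-D3(BJ)/def2-SVP gives a barrier, counted from the separated molecules, that is 6.3 kcal/mol higher, in electronic energy in the gas phase. Finally, with B3LYP-D3(BJ)/def2-SVP as the reference, ωB97M-V/def2-TZVP//B3LYP-D3(BJ)/def2-SVP gives a barrier, counted from the separated molecules, that is 6.3 kcal/mol higher, in electronic energy in the gas phase.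

What, then, is each barrier? The geometry's own level gives a 17.4 kcal/mol barrier above the separated molecules, in electronic energy at B3LYP-D3(BJ)/def2-SVP in the gas phase. For the single points, in the same order, the calculation opens with a 28.0 kcal/mol barrier above the separated molecules, in electronic energy at B3LYP/def2-SVP//B3LYP-D3(BJ)/def2-SVP in the gas phase. The second of them has a 15.5 kcal/mol barrier above the separated molecules, in electronic energy at PBE0-D3(BJ)/def2-SVP//B3LYP-D3(BJ)/def2-SVP in the gas phase. The third carries a 20.7 kcal/mol barrier above the separated molecules, in electronic energy at ωB97X-D/def2-SVP//B3LYP-D3(BJ)/def2-SVP in the gas phase. On the other basis set there is a 23.7 kcal/mol barrier above the separated molecules, in electronic energy at M06-2X/def2-TZVP//B3LYP-D3(BJ)/def2-SVP in the gas phase. The closing level shows a 23.7 kcal/mol barrier above the separated molecules, in electronic energy at ωB97M-V/def2-TZVP//B3LYP-D3(BJ)/def2-SVP in the gas phase.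

What is the energy of the whole step, from the two molecules on the left to `C1=CC[C@@H](Cc2ccncc2)OC1`?

From the geometry's own level comes a reaction energy of -28.6 kcal/mol between the separate, relaxed molecules of the two sides, in electronic energy at B3LYP-D3(BJ)/def2-SVP in the gas phase. The first single point has a reaction energy of -22.5 kcal/mol between the separate, relaxed molecules of the two sides, in electronic energy at B3LYP/def2-SVP//B3LYP-D3(BJ)/def2-SVP in the gas phase. The second carries a reaction energy of -37.3 kcal/mol between the separate, relaxed molecules of the two sides, in electronic energy at PBE0-D3(BJ)/def2-SVP//B3LYP-D3(BJ)/def2-SVP in the gas phase. The third shows a reaction energy of -34.2 kcal/mol between the separate, relaxed molecules of the two sides, in electronic energy at ωB97X-D/def2-SVP//B3LYP-D3(BJ)/def2-SVP in the gas phase. The other basis set brings a reaction energy of -29.8 kcal/mol between the separate, relaxed molecules of the two sides, in electronic energy at M06-2X/def2-TZVP//B3LYP-D3(BJ)/def2-SVP in the gas phase. The closing level has a reaction energy of -29.3 kcal/mol between the separate, relaxed molecules of the two sides, in electronic energy at ωB97M-V/def2-TZVP//B3LYP-D3(BJ)/def2-SVP in the gas phase.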